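Start with the left side, `C[N+:8](C)([C@@H:7](c1ccc(Br)cc1)[CH:4]=[CH2:5])[O-:1]`, and with what sits on the reacting atoms. N8 carries two methyl groups, O1 and C7; N8 bears a formal positive charge and O1 a formal negative one. The right side is `C[N:8](C)[O:1][CH2:5]/[CH:4]=[CH:7]/c1ccc(Br)cc1`. The step drawn here, read from left to right, is a [2,3]-Meisenheimer rearrangement of an allylic amine oxide.

What do you find at the carbon end of the left-hand molecule? C7 is a stereocentre as drawn, and it carries one hydrogen, a para-bromophenyl ring and C4. C4 has one hydrogen and a double bond to C5, a methylene end with two hydrogens.

And the right-hand molecule? It is neutral, with no formal charges. The dimethylamino group sits on O1, O1 sits on C5, and C5 is now a methylene group joined to C4. C7 has one hydrogen and the para-bromophenyl ring, and it is no longer a stereocentre. The alkene is drawn trans.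

Which bonds are new, and which are gone? C5-O1 forms as a new bond. C7-N8 breaks. C4-C7 rises to a double bond, and C5-C4 drops to a single bond.

Both levels are run on one set of geometries, from B3LYP-D3(BJ)/def2-SVP; all energies are electronic energies in the gas phase; a reaction energy is the difference between the reactant and the product, each at its lowest located minimum. For this step the calculation gives a reaction energy of -18.4 kcal/mol at B3LYP-D3(BJ)/def2-SVP and of -15.8 kcal/mol at B3LYP-D3(BJ)/def2-TZVP, a shift of +2.6 kcal/mol. In this class, with 33 steps counted, the median shift is +3.7 kcal/mol and eight of ten fall between +2.6 kcal/mol and +4.3 kcal/mol; this step, one of those counted, lies at the lower end of that span. With a further step of this class in hand, the class's rule gives that step's reaction energy at B3LYP-D3(BJ)/def2-TZVP as the one at B3LYP-D3(BJ)/def2-SVP plus 3.7 kcal/mol; 1.1 kcal/mol is the margin, that span's farthest reach from its median; that margin is on the change of level alone. For this step the rule yields -18.4 kcal/mol plus 3.7 kcal/mol, that is -14.7 kcal/mol, where B3LYP-D3(BJ)/def2-TZVP gives -15.8 kcal/mol; the difference, 1.1 kcal/mol, is inside the margin.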